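`Cl[C:6]#[CH:4].C1CO[BH:5]O1`

Study notes on one step, for later. C6 carries a chlorine and a triple bond to C4, and C4 carries one hydrogen of its own. B5 sits in a ring, flanked by two oxygens, and it carries H5. The two oxygens are joined through a bridge of two carbons.

As drawn: `Cl[C:6]#[CH:4].C1CO[BH:5]O1>>Cl/[CH:6]=[CH:4]/[B:5]1OCCO1`.

As drawn, from left to right, this step is a hydroboration of an alkyne by a free monomeric borane, boron and hydrogen adding to one side over four centres.

C4-B5 forms. C6-H5 forms. B5-H5 breaks. In the drawn product the chlorine stays on C6, C4 keeps its hydrogen, and the ring stays on B5.

The forecaster reasoned that the two oxygens would feed density into the empty orbital on B5 and dampen its Lewis acidity. The forecaster thought that this would raise the barrier. The forecaster argued that the chlorine on C6 would draw density from the triple bond, and that this would push the barrier up again. The forecaster pictured the empty orbital on B5 engaging the pi system at the outset. C4-B5 should then change before B5-H5. The forecaster expected H5 to reach C6 in the same motion from the transition state, with no separate intermediate. The path should therefore have one stage. The forecaster judged that the transition state would be central, with C4-B5 partly formed and B5-H5 stretched but intact.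

For all that comes next, the level is B3LYP-D3(BJ)/def2-SVP in the gas phase and the energies are given in electronic energy, unless something else is named; a barrier is counted from the complex of the two partners. By bond order is meant the Wiberg bond order in the IAO basis, by charge the IAO charge.

Where does the transition state lie? The transition state comes at 33% of the stretch of the path in which the bonds change. Around B5 and C6, 33% into the stretch of the path in which the bonds change, the electronic energy at B3LYP-D3(BJ)/def2-SVP in the gas phase stands at 38.0 kcal/mol above the complex of the two partners; C4-B5 is 1.83 Å long (bond order 0.47), C6-H5 is 1.71 Å long (0.15), B5-H5 is 1.26 Å long (0.66). At the transition state, C6-H5 is less advanced than C4-B5. On the position of that saddle point, the blind forecast that the transition state would be central does not hold: judged by how far the bond changes have come at the transition state, 31% on average (under 40% early, over 60% late), the transition state is early; the per cent of the stretch says where it lies on the way, which is another measure.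

Now the height of the climb. The calculation gives a barrier in electronic energy above the complex of the two partners at ωB97M-V/def2-TZVP//B3LYP-D3(BJ)/def2-SVP in the gas phase that comes to 38.9 kcal/mol. Beside it stands a barrier in electronic energy above the complex of the two partners at B3LYP-D3(BJ)/def2-SVP in the gas phase that comes to 38.0 kcal/mol. The blind forecast of 24.0 kcal/mol for the barrier in electronic energy above the complex of the two partners at B3LYP-D3(BJ)/def2-SVP in the gas phase was 14.0 kcal/mol too low.

Now the two bonds at B5. C4-B5 is half changed at 36% of the stretch of the path in which the bonds change, and B5-H5 is half changed at 41% of that stretch. On their sequence, the blind forecast that C4-B5 would change before B5-H5 along the path has the numbers leaning in its favour: they put C4-B5 ahead, though not by enough on every measure for a firm call.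

Next, for the bonds to H5, 75% into the stretch of the path in which the bonds change, the electronic energy at B3LYP-D3(BJ)/def2-SVP in the gas phase stands at 5.6 kcal/mol below the complex of the two partners; C4-B5 is 1.54 Å long (bond order 0.88), C6-H5 is 1.11 Å long (0.82), B5-H5 is 1.75 Å long (0.09). The point at 75% of that stretch is not the path's end: its energy stands 51.8 kcal/mol above the minimum at the product end of the path. The step comes with a reaction energy in electronic energy between the minima at the two ends of the path at B3LYP-D3(BJ)/def2-SVP in the gas phase that comes to -57.4 kcal/mol.

How many stages does the path have? The blind forecast that the path would run in one stage holds: the path has a single stage.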